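On the left of `c1ccc([NH2+:6][BH3-:4])cc1.C/[CH:2]=[N:7]/C>>c1ccc([NH:6][BH2:4])cc1.C[CH2:2][NH:7]C`, a phenyl ring sits on N6, and N6 also carries B4, H6 and a further hydrogen. As drawn, from left to right, this step is a transfer of two hydrogens from an amine borane to an imine.

The amine borane is a neutral molecule drawn with two formal charges, plus on N6 and minus on B4, and these two atoms are directly bonded. B4 holds three hydrogens, and H4 is the one of them that reacts. N6 holds two hydrogens, and H6 is the one of them that reacts. The phenyl ring, of six carbon atoms, is the one ring in the reaction, and none of its bonds changes. In the imine, a double bond joins C2 to N7. C2 bears a methyl group and one hydrogen; N7 bears a methyl group and no hydrogen.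

Each hydrogen that moves has its own path between the two molecules. H6 passes from nitrogen to nitrogen: H6-N6 breaks and H6-N7 forms. H4 passes from boron to carbon: B4-H4 breaks and H4-C2 forms. C2-N7 drops to a single bond. Two bonds break and two form, and all four are bonds to hydrogen.

On the right, N6 holds the phenyl ring, B4 and one hydrogen, and B4 holds two hydrogens; neither atom bears a formal charge. C2 is now a saturated carbon with two hydrogens and a methyl group, and N7 is the nitrogen of a secondary amine, with the former H6 and two carbon groups.

Barriers from the separated molecules, in electronic energy, in the gas phase, on geometries optimised at B3LYP-D3(BJ)/def2-SVP. The barrier of this step: 9.9 kcal/mol at M06-2X/def2-TZVP; 10.2 kcal/mol at ωB97M-V/def2-TZVP; the move, +0.3 kcal/mol. Among the 44 steps of its class computed alike the median move is +1.5 kcal/mol; between +0.8 kcal/mol and +2.1 kcal/mol lie eight of ten: this step lies under the lower end of that span. A next step of this class computed alike: its barrier at M06-2X/def2-TZVP plus the class's median, give or take 0.7 kcal/mol, is what to expect at ωB97M-V/def2-TZVP: it held in eight of ten or more of these steps. This step's own sum, 11.4 kcal/mol, misses its barrier at ωB97M-V/def2-TZVP by 1.2 kcal/mol: more than the allowance.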